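`CC[C:7]([CH:9]=[CH2:1])=[CH2:3].C/[CH:6]=[CH:8]/[N+](=O)[O-]`

I start with the bonds. C1-C6 forms and C3-C8 forms. These join the diene `[CH2:1]=[CH:9][C:7](=[CH2:3])CC` to `C/[CH:6]=[CH:8]/[N+](=O)[O-]`. Inside the diene, C1-C9 drops to a single bond, and C7-C3 drops to a single bond. C9-C7 rises to a double bond. In the nitroalkene, C6-C8 drops to a single bond. The product is `CC[C:7]1=[CH:9][CH2:1][C@H:6](C)[C@@H:8]([N+](=O)[O-])[CH2:3]1`, a ring of six atoms as drawn. C6 carries the methyl group, C8 the nitro group, C7 the ethyl group. The saddle point is the exo one, and its reacting atoms form a ring of six.

One saddle point, then. How high is it? And how many correct answers does that question have? I fix a convention before I quote anything: unless something else is named, an energy here is an electronic energy at ωB97M-V/def2-TZVP on geometries from B3LYP-D3(BJ)/def2-SVP in the gas phase, and a barrier is counted from the separated molecules.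

With that convention set, the calculation finds a barrier of 17.8 kcal/mol in electronic energy above the separated molecules at ωB97M-V/def2-TZVP//B3LYP-D3(BJ)/def2-SVP in the gas phase. That is the bare number. Now I change the kind of energy, one move at a time.

Zero-point energy is the vibrational energy that a molecule keeps even in its ground vibrational state. With it included I get a barrier of 19.6 kcal/mol in electronic energy with zero-point energy above the separated molecules at ωB97M-V/def2-TZVP//B3LYP-D3(BJ)/def2-SVP in the gas phase. The size of this move can be read at the geometry's own level: going from electronic energy to electronic energy with zero-point energy at B3LYP-D3(BJ)/def2-SVP in the gas phase raises the barrier, counted from the separated molecules, by 1.8 kcal/mol.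

Next kind. The thermal step leads to a barrier of 18.8 kcal/mol in enthalpy above the separated molecules at ωB97M-V/def2-TZVP//B3LYP-D3(BJ)/def2-SVP in the gas phase.

Next, free energy. Here the computed value is a barrier of 32.6 kcal/mol in free energy (harmonic, 1 atm) above the separated molecules at ωB97M-V/def2-TZVP//B3LYP-D3(BJ)/def2-SVP in the gas phase. As a shift, going from electronic energy to free energy (harmonic, 1 atm) at B3LYP-D3(BJ)/def2-SVP in the gas phase raises the barrier, counted from the separated molecules, by 14.8 kcal/mol.

What does the treatment of the low modes do? With it I arrive at a barrier of 33.4 kcal/mol in free energy (low modes after Grimme, 1 atm) above the separated molecules at ωB97M-V/def2-TZVP//B3LYP-D3(BJ)/def2-SVP in the gas phase.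

What does the standard state do? The harmonic variant then stands as a barrier of 30.7 kcal/mol in free energy (harmonic, 1 M) above the separated molecules at ωB97M-V/def2-TZVP//B3LYP-D3(BJ)/def2-SVP in the gas phase. The variant with treated low modes stands as a barrier of 31.5 kcal/mol in free energy (low modes after Grimme, 1 M) above the separated molecules at ωB97M-V/def2-TZVP//B3LYP-D3(BJ)/def2-SVP in the gas phase.

Same saddle point throughout. Now I go back to the electronic energy, keep the geometries and change the level. Side by side, on the geometries optimised at B3LYP-D3(BJ)/def2-SVP, the saddle point's and those of the minima on both sides, the barrier in electronic energy above the separated molecules in the gas phase comes to 10.7 kcal/mol at B3LYP-D3(BJ)/def2-SVP, 14.6 kcal/mol at B3LYP-D3(BJ)/def2-TZVP, 14.9 kcal/mol at ωB97X-D/def2-SVP and 17.8 kcal/mol at ωB97M-V/def2-TZVP. Against the geometry's own level I note two moves. One changes the basis: going from B3LYP-D3(BJ)/def2-SVP to B3LYP-D3(BJ)/def2-TZVP//B3LYP-D3(BJ)/def2-SVP, in electronic energy in the gas phase, raises the barrier, counted from the separated molecules, by 3.9 kcal/mol. The other changes the functional: going from B3LYP-D3(BJ)/def2-SVP to ωB97X-D/def2-SVP//B3LYP-D3(BJ)/def2-SVP, in electronic energy in the gas phase, raises the barrier, counted from the separated molecules, by 4.1 kcal/mol.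

The medium is what remains. For the first continuum, going from the gas phase to a conductor-like polarizable continuum model of toluene at B3LYP-D3(BJ)/def2-SVP, in electronic energy, moves the barrier, counted from the separated molecules, by 0.4 kcal/mol, which counts as about the same. For the second, going from the gas phase to a conductor-like polarizable continuum model of acetonitrile at B3LYP-D3(BJ)/def2-SVP, in electronic energy, moves the barrier, counted from the separated molecules, by 0.6 kcal/mol, which counts as about the same.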